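Two groups flank the imine double bond in `[CH3:3][OH:8].C/[N:2]=[CH:5]/CC1CCC1>>[CH2:3]=[O:8].C[NH:2][CH2:5]CC1CCC1`: a methyl group on N2 and a cyclobutylmethyl group on C5. As drawn, from left to right, this step is an uncatalysed transfer of two hydrogens from an alcohol to an imine. The alcohol is methanol, `[CH3:3][OH:8]`. Its carbon, C3, carries three hydrogens, H3 among them, and its oxygen, O8, carries H8. The imine is `C/[N:2]=[CH:5]/CC1CCC1`, with N2 and C5 joined by the double bond. N2 bears no hydrogen as drawn, and C5 bears one hydrogen and a methylene group. That methylene group links C5 to a four-membered carbon ring, and the ring stands one carbon away from C5. All the species are neutral as drawn, and no atom carries a formal charge.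

Two bonds break, H3-C3 and O8-H8, and they lie on the adjacent atoms C3 and O8. Two bonds form, H3-C5 and H8-N2, and they lie on the adjacent atoms C5 and N2. H3 thus passes from carbon to carbon, and H8 passes from oxygen to nitrogen. C3-O8 rises to a double bond. C5-N2 drops to a single bond. The methyl group on N2, the methylene group on C5 and the four-membered ring keep their bonds. The new molecules are formaldehyde, `[CH2:3]=[O:8]`, and the secondary amine `C[NH:2][CH2:5]CC1CCC1`, in which N2 now bears the former H8 and C5 now bears two hydrogens, the former H3 among them.

Counted from the separated molecules: electronic energies, gas phase, geometries from B3LYP-D3(BJ)/def2-SVP throughout. This step's barrier reads 24.6 kcal/mol at B3LYP/def2-SVP and 18.9 kcal/mol at B3LYP-D3(BJ)/def2-SVP, a move by -5.7 kcal/mol. Its class, 92 steps computed alike, has a median of -6.3 kcal/mol for that change, with eight of ten from -7.8 kcal/mol to -5.1 kcal/mol: this step lies inside that span. The barrier at B3LYP/def2-SVP with the class's median added came within 1.5 kcal/mol of the barrier at B3LYP-D3(BJ)/def2-SVP in eight of ten or more of these steps: allow for as much on a next step of the class. For this step too the sum came within the allowance: 18.3 kcal/mol, 0.6 kcal/mol from its barrier at B3LYP-D3(BJ)/def2-SVP; without the median added the miss is 5.7 kcal/mol; this step is itself among the 92 steps counted. With the geometries unchanged, a better level, ωB97M-V/def2-TZVP, gives this step a barrier of 29.6 kcal/mol.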